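In `C[SiH:9](C)[O:1]/[C:2](C(F)(F)F)=[CH:5]\[C:8](c1ccoc1)=[O:7]>>C[SiH:9](C)[O:7]/[C:8](c1ccoc1)=[CH:5]\[C:2](C(F)(F)F)=[O:1]` the two bonds to be made and broken are both at silicon: O7-Si9 forms and O1-Si9 breaks. The step drawn here, read from left to right, is a 1,5-shift of a silyl group between the two oxygens of a silyl enol ether of a 1,3-dicarbonyl compound.

The reactant carries its silyl group on O1. Si9 bears two methyl groups and one hydrogen beside that oxygen, and none of these three groups is touched in the step. The atoms O1, C2, C5, C8 and O7 make an open chain of five atoms that links the oxygen losing the silicon to the oxygen receiving it. C2 is the enol ether carbon: it bears O1 and a trifluoromethyl group, and it has a double bond to C5. C5 bears one hydrogen and stands between C2 and C8. C8 is a ketone carbon, with a double bond to O7 and a single bond to a furan ring. That furan is a five-membered ring of four carbons and one oxygen, attached through a carbon that is not next to the ring oxygen.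

Four bonds of the chain change as drawn. C5-C2 drops to a single bond and C8-C5 rises to a double bond. O7-C8 drops to a single bond and C2-O1 rises to a double bond. The product is therefore a trifluoromethyl ketone at C2, and its enol ether carbon is now C8, which bears the furan ring and the silylated O7.

Gas phase, electronic energies, barriers from the reactant at its lowest located minimum; the geometries come from B3LYP-D3(BJ)/def2-SVP. At M06-2X/def2-TZVP this step's barrier is 10.4 kcal/mol, at ωB97M-V/def2-TZVP 8.7 kcal/mol: a move by -1.7 kcal/mol. The class's own record, 96 steps computed alike: a median move of -1.3 kcal/mol, eight of ten from -1.8 kcal/mol to -0.6 kcal/mol: this step lies inside that span. The barrier at M06-2X/def2-TZVP with the class's median added came within 0.7 kcal/mol of the barrier at ωB97M-V/def2-TZVP in eight of ten or more of these steps: allow for as much on a next step of the class. For this step too the sum came within the allowance: 9.1 kcal/mol, 0.4 kcal/mol from its barrier at ωB97M-V/def2-TZVP; without the median added the miss is 1.7 kcal/mol; this step is itself among the 96 steps counted.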